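The forecaster thought first of two events folded into one step: a ring closure and a methyl shift. That is where my notes begin too, with the drawn structures side by side.

The reactant is `[H]/N=[C:9](\[C:4](ON)=[CH2:7])[CH3:6]` and the product is `[H]/N=[C:9]1/[CH2:7][C:4]1(ON)[CH3:6]`. In the reactant C9 is the imine carbon and carries the methyl carbon C6. C9 is also bonded to C4, which bears the aminooxy group and the double bond to the methylene carbon C7. In the product C9, C7 and C4 make a ring of three carbons, and the methyl carbon sits on C4. Reading off the bonds: C6-C4 forms, C9-C7 forms, C6-C9 breaks. The reacting atoms C6, C4, C7 and C9 make up a ring of four atoms at the transition state.

Now the reasoning from the structures alone. The forecaster reasoned that a methyl group has no lone pair and no pi system to help its transfer. It would therefore have to bridge C9 and C4 in a three-centre arrangement with only two electrons to share. The forecaster argued that conjugation between imine and alkene would be given up while a small ring is built. The aminooxy group and the imine nitrogen were expected to ease the cost only slightly, so the barrier was expected to be very high. The forecaster judged that the product should lie above the reactant, and it reasoned that the transition state should therefore look like the product. In the forecaster's view the methyl carbon would be bridging, with its two partial bonds of roughly equal length and C6 a touch closer to C4.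

Geometry of the saddle point next. The calculation gives 1.91 Å for C6-C4 and 2.46 Å for C9-C7 and 2.03 Å for C6-C9 at the transition state. A note on definitions for the following lines: by bond order is meant the Wiberg bond order in the IAO basis, by charge the IAO charge, at B3LYP-D3(BJ)/def2-SVP on the data set's geometries. For the methyl carbon the calculation gives a C6-C4 bond order of 0.46 at the transition state and a C6-C9 bond order of 0.40. For the ring-closing contact it gives a C9-C7 bond order of 0.26, and for the former double bond a C4-C7 bond order of 1.32. On the two forming bonds: at the transition state, C6-C4 is further along than C9-C7. On the whole set of changes: on average the three forming and breaking bonds stand at 44% of their change in bond order at the transition state.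

Now the energies, with the convention noted once: what follows is electronic energy at B3LYP-D3/TZVP in the gas phase wherever nothing else is named, with each barrier counted from the reactant as the data set optimised it on its own. The RGD1 data set gives the energies, at B3LYP-D3/TZVP; ours, on the set's geometries, are the bond orders and charges, at B3LYP-D3(BJ)/def2-SVP; the set assigned the saddle point to this reaction with a trained classifier, and it reports no path followed from it at a DFT level. For the forward direction the calculation gives a 99.6 kcal/mol barrier in electronic energy at B3LYP-D3/TZVP in the gas phase (above the reactant as the data set optimised it on its own). Between the two sides it gives a reaction energy in electronic energy at B3LYP-D3/TZVP in the gas phase (between the molecules of the two sides, each as the data set optimised it on its own) that comes to 25.7 kcal/mol. For the way back it gives a reverse barrier of 73.9 kcal/mol in electronic energy at B3LYP-D3/TZVP in the gas phase (above the product as the data set optimised it on its own).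

Verdicts, item by item. On the barrier: the blind forecast of 62.0 kcal/mol for the barrier in electronic energy at B3LYP-D3/TZVP in the gas phase (above the reactant as the data set optimised it on its own) was 37.6 kcal/mol too low. On the place of the saddle point: the blind forecast that the transition state would be late does not hold: the saddle point is central. On the bond from the methyl carbon to its new partner: the blind forecast of 2.02 Å for C6-C4 at the transition state was 0.11 Å too long, which counts as a hit. On the bond from the methyl carbon to its old partner: the forecast of 1.98 Å for C6-C9 was 0.05 Å too short, which counts as a hit.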